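Student: Here is the step: `O=C(C(F)(F)F)[C:8]#[N+:2][S-:4].C/[N:3]=[CH:5]/CCC#N>>C[N:3]1[C:8](C(=O)C(F)(F)F)=[N:2][S:4][C@H:5]1CCC#N`. The step drawn here, read from left to right, is a 1,3-dipolar cycloaddition of a nitrile sulfide to an imine. Which bonds are made and broken, and how far apart do the step's two reaction energies lie?

Tutor: Two bonds have to be made, C8-N3 and S4-C5, and the drawing shows no bond broken outright. One reactant, `O=C([C:8]#[N+:2][S-:4])C(F)(F)F`, is the nitrile sulfide: a row of three atoms, C8, N2 and S4, with a formal plus on N2 and a formal minus on S4. C8 carries a trifluoroacetyl group. The other reactant, `C/[N:3]=[CH:5]/CCC#N`, is the imine, with a methyl group on N3, and on C5 a hydrogen and a chain of two methylene groups that ends in a cyano group. C8-N3 joins the carbon end of the row to the imine nitrogen, and S4-C5 joins the sulfur end to the imine carbon. C8-N2, a triple bond in the nitrile sulfide, is drawn as a double bond on the product side. N3-C5 drops to a single bond. The product, `C[N:3]1[C:8](C(=O)C(F)(F)F)=[N:2][S:4][C@H:5]1CCC#N`, is one neutral molecule built on a five-membered ring of two carbons, two nitrogens and one sulfur. Three of these ring atoms come from the nitrile sulfide and two from the imine. The formal charges of the nitrile sulfide are gone from the product. C5 is a stereocentre in the product, drawn as one configuration.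

Throughout this class two molecules become one; energies, geometries and harmonic frequencies alike come from B3LYP-D3(BJ)/def2-SVP, gas phase; the two reaction energies told here are taken between the separate, relaxed molecules of the two sides, as the product side's energy less the reactant side's; each species counts as an ideal gas at 1 atm, 298.15 K. In electronic energy the reaction energy is -47.3 kcal/mol, in free energy -28.1 kcal/mol: this step's correction comes to +19.2 kcal/mol. The entropy term alone comes to +16.4 kcal/mol: the product is one molecule where two moved and turned freely, and that motion is now vibration; beside the entropy term stands +2.8 kcal/mol of zero-point energy and thermal enthalpy. For the 22,021 computed steps of whatever class in which two molecules become one, the largest with 28 non-hydrogen atoms, around a median of +18.1 kcal/mol, four in five of the corrections lie from +16.1 kcal/mol to +19.7 kcal/mol; so a step of no known class is estimated by its electronic reaction energy plus 18.1 kcal/mol, with 2.0 kcal/mol as the margin. The margin is too narrow for some kinds of joining, though, whose correction is only about 15 kcal/mol. Narrowed to this class (69 counted steps) the median correction is +17.5 kcal/mol and four in five fall between +15.9 kcal/mol and +18.8 kcal/mol; this step lies over that range. For a further step of the class: add 17.5 kcal/mol to its electronic reaction energy to obtain the one in free energy; margin 1.6 kcal/mol, that range's farthest reach from its median; what the margin covers is the correction's spread, not the error of a reaction energy. For this step the coarser estimate is -29.2 kcal/mol, the computed value -28.1 kcal/mol: 1.1 kcal/mol away, inside the coarser rule's margin of 2.0 kcal/mol. The class's rule on this step: -47.3 kcal/mol plus 17.5 kcal/mol gives -29.8 kcal/mol, 1.7 kcal/mol from the computed -28.1 kcal/mol, outside the class's margin of 1.6 kcal/mol; here the coarser rule comes nearer.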